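Let us look at what is drawn before we reach for any number. The reactant is `C/[CH:5]=[C:7](\N)[C:9](=O)[C@H:6](C)N`. C9 is a carbonyl carbon, and it has two carbon neighbours. One is C6, a saturated carbon that bears a methyl group, an amino group and a hydrogen. The other is C7, which bears an amino group of its own and is double-bonded to C5. C5 holds a methyl group and a hydrogen. The product is `C[C@H:5]([C:7](N)=[C:9]=O)[C@H:6](C)N`.

Which bonds have to change? C6-C9 breaks. C6-C5 forms. C7-C5 drops to a single bond, and C9-C7 rises to a double bond, so that C9 in the product is doubly bonded both to its oxygen and to C7. C5, C7, C9 and C6 make up a ring of four atoms at the saddle point. C6 brings its methyl and amino groups with it, so in the product the two methyl-bearing carbons C5 and C6 are neighbours.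

What would one expect from the structures alone? The forecaster reasoned that the amino group on C7 stabilises the conjugated reactant. It reasoned that giving this up for a cumulated product should cost energy, so the product should lie above the reactant and the transition state should look like the product. The forecaster judged that a shift of a saturated carbon over three atoms should be intrinsically difficult, with poor overlap in a tight arrangement. It thought that the two amino groups would bring only some relief, and it expected the barrier to be high all the same. The forecaster concluded that C6 would have largely left C9 while only weakly engaging C5, so the breaking distance should be the shorter of the two.

Now we turn to the transition state and ask how long the two partial bonds are. The calculation gives lengths of 2.44 Å for C6-C5 and 2.37 Å for C6-C9 at the transition state. On the forming bond: the forecast of 2.20 Å for C6-C5 came out 0.24 Å too short. On the breaking bond: the forecast of 2.05 Å for C6-C9 came out 0.32 Å too short.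

Lengths alone leave open how far each bond has come, and for that we need a measure: by bond order is meant the Wiberg bond order in the IAO basis, by charge the IAO charge, at B3LYP-D3(BJ)/def2-SVP on the data set's geometries. The calculation finds that C6-C5 has made 33% of its change in bond order at the transition state, and that C6-C9 has made 70% of its change in bond order. On the two compared: the blind forecast that C6-C9 would be further along than C6-C5 at the transition state holds: at the transition state, C6-C9 is further along than C6-C5. What about the two bonds of the three-carbon unit? There the calculation gives a C9-C7 bond order of 1.42 at the transition state and a C7-C5 bond order of 1.24. On the position of the saddle point, the calculation says that the two forming and breaking bonds have made 52% of their change in bond order on average, and the transition state is central.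

Only now do we ask how high it all stands. A word on convention: what follows is electronic energy at B3LYP-D3/TZVP in the gas phase wherever nothing else is named, with each barrier counted from the reactant as the data set optimised it on its own. The RGD1 data set gives the energies, at B3LYP-D3/TZVP; ours, on the set's geometries, are the bond orders and charges, at B3LYP-D3(BJ)/def2-SVP; the set assigned the saddle point to this reaction with a trained classifier, and it reports no path followed from it at a DFT level. For the forward direction the calculation gives a barrier of 78.9 kcal/mol in electronic energy at B3LYP-D3/TZVP in the gas phase (above the reactant as the data set optimised it on its own). On that height: the blind forecast of 50.0 kcal/mol for the barrier in electronic energy at B3LYP-D3/TZVP in the gas phase (above the reactant as the data set optimised it on its own) came out 28.9 kcal/mol too low. How do the two sides compare? The calculation gives a 19.7 kcal/mol reaction energy in electronic energy at B3LYP-D3/TZVP in the gas phase (between the molecules of the two sides, each as the data set optimised it on its own). For the way back, the calculation gives a 59.2 kcal/mol reverse barrier in electronic energy at B3LYP-D3/TZVP in the gas phase (above the product as the data set optimised it on its own).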